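Two groups stand at the reacting atoms of the reaction as drawn, `Cc1cccc([C:4]#[N+:9][S-:1])c1.CO[CH:5]=[CH2:2]>>CO[C@H:5]1[C:4](c2cccc(C)c2)=[N:9][S:1][CH2:2]1`: an aryl ring on C4 and a methoxy group on C5. The step drawn here, read from left to right, is a 1,3-dipolar cycloaddition of a nitrile sulfide to an alkene. The nitrile sulfide `Cc1cccc([C:4]#[N+:9][S-:1])c1` is built on a chain of three atoms, C4, N9 and S1. C4 is joined to N9 by a triple bond and carries the aryl ring, a benzene ring with a methyl group meta to C4. N9 bears the formal positive charge and is bonded to S1, which bears the formal negative charge and carries no other substituent. The alkene `CO[CH:5]=[CH2:2]` is methyl vinyl ether. Its double bond joins C5 and C2. C5 carries one hydrogen and the methoxy group, attached through oxygen, while C2 is a methylene end with two hydrogens. Two bonds form in the step. C4-C5 joins the aryl-bearing carbon of the nitrile sulfide to the methoxy-bearing carbon of the alkene, and S1-C2 joins the sulfur end to the methylene end. In the same step, C4-N9 drops to a double bond and C5-C2 drops to a single bond. The product `CO[C@H:5]1[C:4](c2cccc(C)c2)=[N:9][S:1][CH2:2]1` holds a new five-membered ring and no formal charges. C4 bears the aryl ring, C5 bears the methoxy group and is a stereocentre drawn with one configuration, and C2 is a ring methylene bonded to S1. Gas phase, electronic energies, barriers from the separated molecules; the geometries come from B3LYP-D3(BJ)/def2-SVP. The barrier of this step: 15.3 kcal/mol at M06-2X/def2-TZVP; 13.6 kcal/mol at ωB97M-V/def2-TZVP; the move, -1.7 kcal/mol. That move has a median of -1.4 kcal/mol in its class (453 steps computed alike) and runs from -2.0 kcal/mol to -0.9 kcal/mol in eight of ten: this step lies inside that span. For a next step of this class computed alike: add the class's median to the barrier at M06-2X/def2-TZVP and allow for 0.6 kcal/mol: so near the sum came to the barrier at ωB97M-V/def2-TZVP in eight of ten or more of these steps. This step's own sum, 13.9 kcal/mol, misses its barrier at ωB97M-V/def2-TZVP by 0.3 kcal/mol: within the allowance.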